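Which bonds change between the labelled atoms in the step `C[B:3](C)[CH2:2]/[CH:4]=[CH:5]/Oc1ccccc1>>C[B:3](C)[C@H:5](Oc1ccccc1)[CH:4]=[CH2:2]`, and what barrier does the calculation give for it?

Two methyl groups sit on the boron atom B3, and a phenoxy group sits on C5. B3 is bonded to C2, a methylene carbon with two hydrogens. C2 is joined by a single bond to C4, which bears one hydrogen, and C4 is joined by a double bond to C5, which bears one hydrogen beside the phenoxy oxygen. The double bond is drawn trans, with C2 and the phenoxy oxygen on opposite sides. The phenyl ring on that oxygen is six-membered and carries no further group. The reacting atoms are therefore a chain of three carbons with boron on one end and oxygen on the other.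

The step drawn here, read from left to right, is a 1,3-borotropic shift of an allylboron compound.

B3-C5 forms and B3-C2 breaks. C2-C4 rises to a double bond, and C4-C5 drops to a single bond. Reactant and product are isomers: the two methyl groups stay on B3, the phenoxy oxygen stays on C5, and each hydrogen stays on its carbon. New in the product are the bond from boron to C5 and a terminal double bond between C4 and the methylene end C2. C5 now bears boron, oxygen, hydrogen and C4, four different groups, and it is drawn as a stereocentre of one configuration.

Gas phase, electronic energies, barriers from the reactant at its lowest located minimum; the geometries come from B3LYP-D3(BJ)/def2-SVP.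

This step's barrier is 16.8 kcal/mol at B3LYP-D3(BJ)/def2-SVP and 18.6 kcal/mol at B3LYP-D3(BJ)/def2-TZVP: it moves by +1.8 kcal/mol.

For that change the class's median is +2.2 kcal/mol over 87 steps computed alike; eight of ten lie between +1.6 kcal/mol and +2.8 kcal/mol; this step lies inside that span.

In eight of ten or more of these steps the class's median, added to the barrier at B3LYP-D3(BJ)/def2-SVP, gave the barrier at B3LYP-D3(BJ)/def2-TZVP to within 0.6 kcal/mol: on a next step of the class computed alike allow for that much.

This step's own sum, 19.0 kcal/mol, misses its barrier at B3LYP-D3(BJ)/def2-TZVP by 0.4 kcal/mol: within the allowance; without the median added the miss is 1.8 kcal/mol; this step is one of the 87 steps counted.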